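Which bonds have to be made and broken, between which labelled atoms, in `CC(=O)O/[CH:4]=[CH:5]/COC/[CH:8]=[CH:1]/[CH:6]=[CH2:3]>>CC(=O)O[C@H:4]1[CH2:3][CH:6]=[CH:1][C@@H:8]2COC[C@@H:5]21`? The step drawn here, read from left to right, is an intramolecular Diels-Alder reaction. C3-C4 and C8-C5 have to be made, and these are the two new single bonds on the product side. No connection between two atoms is lost outright: C3-C6, C1-C8 and C4-C5 are double in the reactant and each drops to a single bond, while C6-C1 rises to a double bond. The reactant is one open chain. Its diene runs through C8, C1, C6 and C3 and ends in the methylene end C3. The remaining carbon-carbon double bond is C4-C5, and C4 bears an acetate group through oxygen. C5 and C8 are joined through a methylene group, an ether oxygen and another methylene group. The product is a bicycle. C3, C4, C5, C8, C1 and C6 make up a six-membered carbocycle whose one double bond is C6-C1. C5, C8, the two methylene carbons and the ether oxygen make up a five-membered ring, and the two rings share C8-C5. Both levels are run on one set of geometries, from B3LYP-D3(BJ)/def2-SVP; all energies are electronic energies in the gas phase; reaction energies are differences between the reactant and the product, each at its lowest located minimum. This step's reaction energy reads -32.4 kcal/mol at B3LYP/def2-SVP and -37.9 kcal/mol at B3LYP-D3(BJ)/def2-SVP: the reaction energy shifts by -5.5 kcal/mol. For this class (360 counted steps), the median shift is -5.7 kcal/mol and eight of ten fall between -7.7 kcal/mol and -2.5 kcal/mol; this step is among those counted and lies inside that span. On a further step of the class, its reaction energy at B3LYP/def2-SVP less 5.7 kcal/mol stands for the one at B3LYP-D3(BJ)/def2-SVP; 3.2 kcal/mol is the margin, as far as that span reaches from the median; the margin is on the shift between the two levels alone, not on how accurate either level is. On this step: -32.4 kcal/mol less 5.7 kcal/mol gives -38.1 kcal/mol, against -37.9 kcal/mol at B3LYP-D3(BJ)/def2-SVP; the two values lie 0.2 kcal/mol apart, inside the margin.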